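We start at the board with the groups on and beside the atoms that react. In `F[C:4]([CH:1]=[CH2:6])=[CH2:5]` the chain runs C5, C4, C1, C6. The fluorine sits on C4, a hydrogen sits on C1, and C5 and C6 are the two methylene ends. In `Fc1ccc(C[CH:8]=[O:2])cc1` C8 is the aldehyde carbon, doubly bonded to O2, and its neighbour is a methylene group that carries the fluorophenyl ring. The whole step on the board reads `F[C:4]([CH:1]=[CH2:6])=[CH2:5].Fc1ccc(C[CH:8]=[O:2])cc1>>Fc1ccc(C[C@@H:8]2[CH2:5][C:4](F)=[CH:1][CH2:6][O:2]2)cc1`.

The step drawn here, read from left to right, is a hetero-Diels-Alder reaction of a diene with a heterodienophile.

Let us count the changes from the drawing. Two bonds form, C5-C8 and C6-O2. C8-O2 drops to a single bond, C5-C4 and C1-C6 drop to single bonds, and C4-C1 rises to a double bond. The product has a ring of six atoms, with the fluorine still on C4 and the fluorophenylmethyl group on C8.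

What do we want to know? How high is the barrier, what is the reaction energy, and how far do those numbers differ from level to level?

The saddle point and the minima on both sides were optimised at B3LYP-D3(BJ)/def2-SVP in the gas phase. Each other level we name is a single point on those geometries. At the saddle point the reacting atoms form a ring of six atoms, and the transition state is endo.

Unless the sentence names something else, read every energy as electronic energy at B3LYP-D3(BJ)/def2-SVP in the gas phase and every barrier as measured from the separated molecules. For this step the calculation finds a 16.5 kcal/mol barrier at B3LYP-D3(BJ)/def2-SVP in the gas phase, in electronic energy, above the separated molecules. The two sides of the drawing are separated by a -27.8 kcal/mol reaction energy at B3LYP-D3(BJ)/def2-SVP in the gas phase, in electronic energy, between the separate, relaxed molecules of the two sides.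

Now the single points, beginning with the two levels that share the basis set of the geometry. The first of them gives a 25.4 kcal/mol barrier at B3LYP/def2-SVP//B3LYP-D3(BJ)/def2-SVP in the gas phase, in electronic energy, above the separated molecules. How far does that stand from the geometry's own level? With B3LYP-D3(BJ)/def2-SVP as the reference, B3LYP/def2-SVP//B3LYP-D3(BJ)/def2-SVP gives a barrier, counted from the separated molecules, that is 8.9 kcal/mol higher, in electronic energy in the gas phase. For the reaction energy we write a -21.2 kcal/mol reaction energy at B3LYP/def2-SVP//B3LYP-D3(BJ)/def2-SVP in the gas phase, in electronic energy, between the separate, relaxed molecules of the two sides.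

The second of the pair brings a 19.5 kcal/mol barrier at ωB97X-D/def2-SVP//B3LYP-D3(BJ)/def2-SVP in the gas phase, in electronic energy, above the separated molecules. And its shift? With B3LYP-D3(BJ)/def2-SVP as the reference, ωB97X-D/def2-SVP//B3LYP-D3(BJ)/def2-SVP gives a barrier, counted from the separated molecules, that is 3.0 kcal/mol higher, in electronic energy in the gas phase. Beside it on the board goes a -33.7 kcal/mol reaction energy at ωB97X-D/def2-SVP//B3LYP-D3(BJ)/def2-SVP in the gas phase, in electronic energy, between the separate, relaxed molecules of the two sides.

Three levels remain, and all three share a second basis set. We begin with the geometry's own functional on that basis set, which gives a 21.1 kcal/mol barrier at B3LYP-D3(BJ)/def2-TZVP//B3LYP-D3(BJ)/def2-SVP in the gas phase, in electronic energy, above the separated molecules. What is the shift here? With B3LYP-D3(BJ)/def2-SVP as the reference, B3LYP-D3(BJ)/def2-TZVP//B3LYP-D3(BJ)/def2-SVP gives a barrier, counted from the separated molecules, that is 4.6 kcal/mol higher, in electronic energy in the gas phase. The reaction energy comes out as a -21.1 kcal/mol reaction energy at B3LYP-D3(BJ)/def2-TZVP//B3LYP-D3(BJ)/def2-SVP in the gas phase, in electronic energy, between the separate, relaxed molecules of the two sides.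

Next we write down a 22.6 kcal/mol barrier at M06-2X/def2-TZVP//B3LYP-D3(BJ)/def2-SVP in the gas phase, in electronic energy, above the separated molecules. How far is that from our reference? With B3LYP-D3(BJ)/def2-SVP as the reference, M06-2X/def2-TZVP//B3LYP-D3(BJ)/def2-SVP gives a barrier, counted from the separated molecules, that is 6.1 kcal/mol higher, in electronic energy in the gas phase. Its reaction energy is a -28.9 kcal/mol reaction energy at M06-2X/def2-TZVP//B3LYP-D3(BJ)/def2-SVP in the gas phase, in electronic energy, between the separate, relaxed molecules of the two sides.

The final level on the board gives a 22.5 kcal/mol barrier at ωB97M-V/def2-TZVP//B3LYP-D3(BJ)/def2-SVP in the gas phase, in electronic energy, above the separated molecules, and for the step as a whole we note a -28.5 kcal/mol reaction energy at ωB97M-V/def2-TZVP//B3LYP-D3(BJ)/def2-SVP in the gas phase, in electronic energy, between the separate, relaxed molecules of the two sides. One shift remains to write down. With B3LYP-D3(BJ)/def2-SVP as the reference, ωB97M-V/def2-TZVP//B3LYP-D3(BJ)/def2-SVP gives a barrier, counted from the separated molecules, that is 6.0 kcal/mol higher, in electronic energy in the gas phase.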